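`C1CC([CH2:9]/[CH:7]=[CH:2]\[CH:8]=[CH:6]/[CH:3]=[CH2:5])C1>>C1CC(/[CH:9]=[CH:7]/[CH:2]=[CH:8]\[CH:6]=[CH:3]/[CH3:5])C1`

`c1cc([CH2:9]/[CH:7]=[CH:2]\[CH:8]=[CH:6]/[CH:3]=[CH2:5])co1>>c1cc(/[CH:9]=[CH:7]/[CH:2]=[CH:8]\[CH:6]=[CH:3]/[CH3:5])co1`

The two reactions drawn here belong to one class: read from left to right, each is a [1,7]-sigmatropic hydrogen shift.

The cyclobutyl member and the 3-furyl member share one open chain of seven carbons, running C9, C7, C2, C8, C6, C3, C5. In each reactant, C9 is a saturated carbon holding two hydrogens, one of them named H9. The bonds C7-C2, C8-C6 and C3-C5 are drawn double, and C5 is a methylene end. In both reactions the H9-C9 bond breaks and the H9-C5 bond forms. That takes a hydrogen from one end of the chain to the other. The double bonds shift along the chain by one position: C9-C7, C2-C8 and C6-C3 each rise to a double bond, and C7-C2, C8-C6 and C3-C5 each drop to a single bond. The one group changed between the members stands directly on C9, the atom that loses H9. The cyclobutyl group is a saturated ring of four carbons. The 3-furyl group is a furan ring of five atoms, four carbons and one oxygen, attached through a carbon with no bond to the oxygen. Each product is an open triene with a methyl group at C5 and the ring still on C9, which now holds one hydrogen and belongs to a double bond.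

No lower barrier is named where the two lie within 1.0 kcal/mol; every barrier below is computed at B3LYP-D3(BJ)/def2-SVP in the gas phase; a barrier means, for both members, the height above the reactant at its lowest located minimum; each structure is optimised at B3LYP-D3(BJ)/def2-SVP, and the harmonic frequencies are computed on it at the same level; to get the zero-point-corrected energy, the harmonic vibrations' zero-point energy is added to the electronic energy.

For the cyclobutyl member the barrier in electronic energy is 20.7 kcal/mol, for the 3-furyl member it is 18.8 kcal/mol: the two lie 1.9 kcal/mol apart, and the 3-furyl member has the lower barrier.

In the zero-point-corrected energy the barrier is 17.9 kcal/mol for the cyclobutyl member and 16.2 kcal/mol for the 3-furyl member: the two lie 1.7 kcal/mol apart, and the 3-furyl member has the lower barrier.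

The barriers move by -2.8 kcal/mol for the cyclobutyl member and by -2.6 kcal/mol for the 3-furyl member between electronic energy and the zero-point-corrected energy: the gap (the 3-furyl member's barrier less the cyclobutyl member's) goes from -1.9 kcal/mol to -1.7 kcal/mol and so moves by 0.2 kcal/mol.

Across 164 counted pairs of 66 reactions in this class, a gap moves by 0.1 kcal/mol in the median where a barrier moves by 2.6 kcal/mol (sizes alone), and by 0.2 kcal/mol or less in eight pairs of ten; 102 of the pairs have a gap that is called in electronic energy: in the zero-point-corrected energy the order is kept in 97 of these, turned round in none and too close to call in 5; this pair is among those counted.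

As for a further pair of this class, the estimate of the gap in the zero-point-corrected energy is the gap in electronic energy, to within 0.2 kcal/mol in eight cases of ten; against a gap's 0.1 kcal/mol, a barrier's own median move is 2.6 kcal/mol: twice as much or more; none of these numbers says how accurate the harmonic treatment is.

This pair's own move of the gap, 0.2 kcal/mol, lies within the 0.2 kcal/mol of eight in ten; the order of the two holds, with the 3-furyl member the lower in electronic energy as in the zero-point-corrected energy.

How often such an estimate holds was counted on some computed cases of the class; for further cases it may hold less often.

Outside that comparison, on the same geometries, the more reliable ωB97M-V/def2-TZVP gives electronic barriers of 26.9 kcal/mol for the cyclobutyl member and 26.0 kcal/mol for the 3-furyl member. By those values the two barriers are too close to rank. With zero-point energy, by the same corrections as above, they become 24.1 kcal/mol for the cyclobutyl member and 23.4 kcal/mol for the 3-furyl member, so there the two barriers are too close to rank.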